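What happens in `C[CH:3]=[O:1].C[N:2](C)[C:4](=O)O>>C[CH:3]([O:1][C:4](=O)O)[N:2](C)C`: which bonds change, how high is the barrier, and what margin do I keep on a further step of this sort?

Good question, and the bonds come first: N2-C3 forms, C4-O1 forms, N2-C4 breaks and C3-O1 drops to a single bond. What changes in this step is this: a carbon-nitrogen bond forms, a carbon-oxygen bond forms, a carbon-nitrogen bond breaks and a carbon-oxygen double bond becomes a single bond; the class of this step holds steps that start from two molecules, taken from a public data set and computed anew, that share one pattern of such changes with it. Membership goes by the changing bonds and by which of them share an atom, not by what else the molecules bear; the largest member has 10 non-hydrogen atoms.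

Now take the two molecules as drawn. One is acetaldehyde, `C[CH:3]=[O:1]`: C3 is its carbonyl carbon, bearing a methyl group and one hydrogen, and O1 is its carbonyl oxygen, bound to C3 alone. The other is dimethylcarbamic acid, `C[N:2](C)[C:4](=O)O`. Its nitrogen N2 bears two methyl groups and no hydrogen, and its third bond goes to C4. That carbon, C4, also bears a carbonyl oxygen and a hydroxyl group. Both molecules are neutral as drawn. At the saddle point N2, C3, O1 and C4 form a ring of four atoms. The product, `C[CH:3]([O:1][C:4](=O)O)[N:2](C)C`, is one molecule: C3 now bears N2 and O1, O1 now links C3 to C4, and C4 now bears three oxygen atoms.

The two barriers are taken from the separated molecules; one level serves throughout, B3LYP-D3(BJ)/def2-SVP, for geometries and harmonic frequencies too; free energies are for ideal gases at 1 atm each, 298.15 K; in this class two molecules meet at the saddle point. To the electronic barrier are added the changes in zero-point energy and thermal enthalpy and the entropy term, which is minus the temperature times the change in entropy. For this step the calculation gives 34.9 kcal/mol in electronic energy and 51.7 kcal/mol in free energy: its correction is +16.8 kcal/mol. Two molecules become one unit at the saddle point, so free motion turns into vibration: the entropy term alone comes to +15.9 kcal/mol. 120 of this class's steps give a median correction of +14.0 kcal/mol; their middle four fifths span +11.8 kcal/mol to +15.4 kcal/mol; the step told here lies over that range. With only the electronic barrier of a further step in hand: add 14.0 kcal/mol, keep 2.2 kcal/mol as margin; at least four of five counted steps lay inside. Applied here the rule yields 48.9 kcal/mol, the calculation 51.7 kcal/mol; that leaves 2.8 kcal/mol, which is outside the margin.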